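The groups at the reacting atoms can be read directly from the reaction as drawn, `CC(=O)[CH:5]=[N+:3]=[N-:1].C/[N:6]=[CH:7]/CCC#N>>CC(=O)[C@@H:5]1[N:3]=[N:1][N:6](C)[C@H:7]1CCC#N`. The step drawn here, read from left to right, is a 1,3-dipolar cycloaddition of a diazo compound to an imine.

In the diazo compound `CC(=O)[CH:5]=[N+:3]=[N-:1]`, C5 carries one hydrogen and an acetyl group, whose carbonyl carbon is bonded directly to C5. C5 is double-bonded to N3, which bears the formal positive charge, and N3 is double-bonded to the terminal N1, which bears the formal negative charge. In the imine `C/[N:6]=[CH:7]/CCC#N`, N6 carries a methyl group, and C7 carries one hydrogen and a chain of two methylene units. The cyano group is attached to the second methylene unit, so no reacting atom bears it.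

Two bonds form in the same step: C5-C7 joins the diazo carbon to the imine carbon, and N1-N6 joins the terminal diazo nitrogen to the imine nitrogen. C5-N3 drops to a single bond, and C7-N6 drops to a single bond. Between N3 and N1 the drawing shows a double bond in the diazo compound and a double bond in the product. At the saddle point the reacting atoms C5, N3, N1, N6 and C7 form a ring of five atoms, and the acetyl carbonyl group is s-cis to the reacting C5-N3 double bond.

The product `CC(=O)[C@@H:5]1[N:3]=[N:1][N:6](C)[C@H:7]1CCC#N` holds a new five-membered ring of two carbons and three nitrogens, and both formal charges are gone. In that ring C5 bears the acetyl group and C7 the cyano-ended chain, each with one hydrogen and each drawn as a stereocentre; N6 bears its methyl group, and N3 and N1 bear no substituent.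

The geometries come from B3LYP-D3(BJ)/def2-SVP; the barriers, electronic energies in the gas phase, count from the separated molecules. +3.1 kcal/mol: by so much this step's barrier moves from B3LYP-D3(BJ)/def2-SVP, 21.1 kcal/mol, to ωB97M-V/def2-TZVP, 24.2 kcal/mol. That move has a median of +3.2 kcal/mol in its class (54 steps computed alike) and runs from +2.0 kcal/mol to +4.2 kcal/mol in eight of ten: this step lies inside that span. The barrier at B3LYP-D3(BJ)/def2-SVP with the class's median added came within 1.2 kcal/mol of the barrier at ωB97M-V/def2-TZVP in eight of ten or more of these steps: allow for as much on a next step of the class. On this step itself 21.1 kcal/mol with the median added gives 24.3 kcal/mol, 0.1 kcal/mol from the 24.2 kcal/mol at ωB97M-V/def2-TZVP: within that allowance; without the median added the miss is 3.1 kcal/mol; this step is one of the 54 steps counted.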